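Start with what you can read off the drawing: `C[CH:7]=[N+:2]=[N-:9].COC[C:4]#[N:1]>>COC[C:4]1=[N:1][N:9]=[N:2][C@H:7]1C`. What sits at the reacting atoms? On the left stands diazoethane. Its carbon, C7, carries a methyl group and one hydrogen and is doubly bonded to N2. N2 bears the formal plus charge, and N9, at the end of the chain, bears the formal minus charge. Beside it stands methoxyacetonitrile. Its cyano carbon, C4, carries a methylene group, and that methylene group carries a methoxy group. C4 is triply bonded to N1, which has no substituent at all.

As drawn, from left to right, this step is a 1,3-dipolar cycloaddition of a diazo compound to a nitrile.

Which bonds must change? Look at the ends of the two chains. C7, N2 and N9 make up a chain of three atoms, and C4 and N1 make up a unit of two. Two bonds form: C7-C4 joins the diazo carbon to the cyano carbon, and N9-N1 joins the end nitrogen of the diazo group to the cyano nitrogen. Notice the pairing you read off the labels: carbon meets carbon, nitrogen meets nitrogen. What becomes of the bonds already there? C7-N2 drops to a single bond. C4-N1, triple on the left, stands as a double bond on the right.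

And the product? It holds a new ring of five atoms, with C4, N1, N9, N2 and C7 in sequence round it. The formal charges on N2 and N9 are gone. C4 keeps the methoxymethyl group. C7 is now a stereocentre, bearing its methyl group and its hydrogen beside N2 and C4.

Counted from the separated molecules: electronic energies, gas phase, geometries from B3LYP-D3(BJ)/def2-SVP throughout. 11.6 kcal/mol at B3LYP-D3(BJ)/def2-SVP, 15.4 kcal/mol at ωB97M-V/def2-TZVP: this step's barrier moves by +3.8 kcal/mol between the two. The 47 steps of its class computed alike show +3.5 kcal/mol in the median for that change, eight of ten between +2.8 kcal/mol and +7.6 kcal/mol: this step lies inside that span. For a next step of this class computed alike: add the class's median to the barrier at B3LYP-D3(BJ)/def2-SVP and allow for 4.1 kcal/mol: in eight of ten or more of these steps the sum lay that near the barrier at ωB97M-V/def2-TZVP. For this step too the sum came within the allowance: 15.1 kcal/mol, 0.3 kcal/mol from its barrier at ωB97M-V/def2-TZVP; with nothing added the two barriers lie 3.8 kcal/mol apart; this step is one of the 47 steps counted.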